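Let us start at the board with what is drawn: `C[C:2](=[O:4])[O:7][CH2:3][CH2:1]c1cccc(Cl)c1>>C[C:2]([OH:4])=[O:7].Clc1cccc([CH:1]=[CH2:3])c1`. In the reactant the acetate group has C2 as its carbonyl carbon, and C2 carries the carbonyl oxygen O4 and the ester oxygen O7. O7 is joined to C3, a methylene carbon. Next to C3 stands C1, a second methylene carbon, and C1 bears H1 and the aryl ring with its chlorine in the meta position. Reading across the arrow, we see that H1-O4 forms, H1-C1 breaks and C3-O7 breaks. As drawn, C1-C3 rises to a double bond, O7-C2 rises to a double bond and C2-O4 drops to a single bond. At the transition state the reacting atoms form a ring of six atoms: C1, H1, O4, C2, O7 and C3.

As drawn, from left to right, this step is an ester pyrolysis (syn elimination of an acid from a carboxylic or carbonic ester).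

From these structures the forecaster reasoned that the path would run in one stage through a single transition state. The forecaster reasoned that the forming C1-C3 double bond would conjugate with the aryl ring. That conjugation should lower the barrier somewhat below that of a plain primary ester. The forecaster expected C3-O7 to stretch ahead of H1-C1, since the ester oxygen should leave readily. The forecaster pictured a six-centre arrangement, so the transition state should be central.

Before we walk the path, we fix our terms: the level is B3LYP-D3(BJ)/def2-SVP in the gas phase and the energies are given in electronic energy, unless something else is named; a barrier is counted from the minimum at the reactant end of the path. The charges are IAO charges and the bond orders are of Wiberg's kind, in the IAO basis.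

On the climb our eyes go to H1 and to C3-O7: 23% into the stretch of the path in which the bonds change, the electronic energy at B3LYP-D3(BJ)/def2-SVP in the gas phase stands at 27.2 kcal/mol above the minimum at the reactant end of the path; H1-O4 is 1.63 Å long (bond order 0.09), H1-C1 is 1.10 Å long (0.79), C3-O7 is 1.71 Å long (0.78).

Where does the transition state lie? The transition state lies at 47% of the stretch of the path in which the bonds change.

How high does it stand? The calculation gives a barrier in electronic energy above the minimum at the reactant end of the path at ωB97M-V/def2-TZVP//B3LYP-D3(BJ)/def2-SVP in the gas phase that comes to 47.7 kcal/mol. Beside it stands a barrier in electronic energy above the minimum at the reactant end of the path at B3LYP-D3(BJ)/def2-SVP in the gas phase that comes to 43.8 kcal/mol. The blind forecast of 45.0 kcal/mol for the barrier in electronic energy above the minimum at the reactant end of the path at B3LYP-D3(BJ)/def2-SVP in the gas phase was 1.2 kcal/mol too high, which counts as a hit.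

And do the three bonds change together or one after the other? H1-O4 reaches half of its change at 47% of the stretch of the path in which the bonds change; H1-C1 reaches half of its change at 45% of that stretch; C3-O7 reaches half of its change at 47% of that stretch. The blind forecast that C3-O7 would change before H1-C1 along the path stays open: the calculation does not settle it. The forecast that the path would run in one stage holds: along the path the bonds change in one stage. Turning to the progress of the bonds at the saddle point, the blind forecast that the transition state would be central holds: the three forming and breaking bonds have made 53% of their change in bond order at the transition state, on average: by that measure (under 40% early, over 60% late) it is central; where it lies on the way, in per cent of the stretch, is another measure.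

Beyond the saddle point, H1-O4 and C3-O7 are again the bonds we read, with H1-C1 beside them: 78% into the stretch of the path in which the bonds change, the electronic energy at B3LYP-D3(BJ)/def2-SVP in the gas phase stands at 29.2 kcal/mol above the minimum at the reactant end of the path; H1-O4 is 0.99 Å long (bond order 0.75), H1-C1 is 1.80 Å long (0.08), C3-O7 is 2.10 Å long (0.13).

At 78% of that stretch the path is not yet at its end: the energy there lies 21.8 kcal/mol above the minimum at the product end of the path. Overall the calculation gives a 7.4 kcal/mol reaction energy in electronic energy between the minima at the two ends of the path at B3LYP-D3(BJ)/def2-SVP in the gas phase.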